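`C/[CH:3]=[CH:7]/[CH2:1][O:5]/[CH:6]=[CH:9]\F`

Two bonds carry this step: C9-C3 forms, and O5-C1 breaks. In the reactant `C/[CH:3]=[CH:7]/[CH2:1][O:5]/[CH:6]=[CH:9]\F` an allyl group and a fluorinated vinyl group hang on the same oxygen, O5. In the product `C[C@H:3]([CH:7]=[CH2:1])[C@H:9](F)[CH:6]=[O:5]` the two carbon fragments are joined directly. Around these two events, C6-O5 rises to a double bond and C1-C7 rises to a double bond. C9-C6 drops to a single bond, and C7-C3 drops to a single bond. At the transition state the reacting atoms form a ring of six atoms, in a boat shape.

How high is the saddle point, and what exactly is being quoted when a height is named? A convention comes before any value: unless something else is named, an energy here is an electronic energy at ωB97M-V/def2-TZVP on geometries from B3LYP-D3(BJ)/def2-SVP in the gas phase, and a barrier is counted from the reactant at its lowest located minimum.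

Under that convention the optimised saddle point stands for a 33.7 kcal/mol barrier in electronic energy above the reactant at its lowest located minimum at ωB97M-V/def2-TZVP//B3LYP-D3(BJ)/def2-SVP in the gas phase.

What does the vibrating molecule add to this bare value? Zero-point energy is the vibrational energy that a molecule keeps even in its lowest vibrational state. With it included, the calculation finds a 31.8 kcal/mol barrier in electronic energy with zero-point energy above the reactant at its lowest located minimum at ωB97M-V/def2-TZVP//B3LYP-D3(BJ)/def2-SVP in the gas phase.

What does the thermal content bring on top? As for that correction, going from electronic energy to enthalpy at B3LYP-D3(BJ)/def2-SVP in the gas phase lowers the barrier, counted from the reactant at its lowest located minimum, by 2.2 kcal/mol. The resulting value is a 31.4 kcal/mol barrier in enthalpy above the reactant at its lowest located minimum at ωB97M-V/def2-TZVP//B3LYP-D3(BJ)/def2-SVP in the gas phase.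

And the free energy, with every mode taken as harmonic? Here going from electronic energy to free energy (harmonic, 1 atm) at B3LYP-D3(BJ)/def2-SVP in the gas phase moves the barrier, counted from the reactant at its lowest located minimum, by 0.6 kcal/mol, which counts as about the same.

Does the standard state matter for a step in which one molecule turns into one molecule? At the other standard state the computed value is a 33.0 kcal/mol barrier in free energy (harmonic, 1 M) above the reactant at its lowest located minimum at ωB97M-V/def2-TZVP//B3LYP-D3(BJ)/def2-SVP in the gas phase.

From where is the count taken? There is one reactant molecule, yet the path has its own end point on the reactant side. Counted from there, the climb comes out as a 33.7 kcal/mol barrier in electronic energy above the minimum at the reactant end of the path at ωB97M-V/def2-TZVP//B3LYP-D3(BJ)/def2-SVP in the gas phase.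

How are the softest vibrations handled? With that treatment changed, going from electronic energy to free energy (low modes after Grimme, 1 atm) at B3LYP-D3(BJ)/def2-SVP in the gas phase lowers the barrier, counted from the reactant at its lowest located minimum, by 1.2 kcal/mol. The step then has a 32.5 kcal/mol barrier in free energy (low modes after Grimme, 1 atm) above the reactant at its lowest located minimum at ωB97M-V/def2-TZVP//B3LYP-D3(BJ)/def2-SVP in the gas phase.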